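`[H]/N=[C:7](\N)[C:1](=C)/[C:8](N)=[N:2]/N`

Four atoms carry the whole change, and at the saddle point they form a ring of four: C7, C1, C8 and N2. In the reactant `[H]/N=[C:7](\N)[C:1](=C)/[C:8](N)=[N:2]/N`, C7 is the carbon of an amidine group and hangs on C1, the inner carbon of a methylene unit. C1 is also joined to C8, and C8 holds a double bond to N2, which bears an amino group.

Which bonds have to change to reach `[H]/N=[C:7](\N)[N:2](N)[C:8](N)=[C:1]=C`? C7-N2 forms and C7-C1 breaks, so the amidine carbon moves from carbon to nitrogen across the C8 bridge. C8-C1 rises to a double bond, and C8-N2 drops to a single bond. C1 ends up doubly bonded on both sides, to C8 and to the methylene end.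

Where do the geometries come from? The saddle point and the minima on either side of it were optimised at B3LYP-D3(BJ)/def2-SVP in the gas phase; every other level named below is a single point on those structures. For the energies one convention applies: barriers are counted from the minimum at the reactant end of the path; unless something else is named they are given in electronic energy, in the gas phase, at B3LYP-D3(BJ)/def2-SVP.

How high is the climb at the geometry's own level, and where does the path end? For the climb the calculation finds a 64.5 kcal/mol barrier in electronic energy above the minimum at the reactant end of the path at B3LYP-D3(BJ)/def2-SVP in the gas phase. The product end lies at a reaction energy of 27.4 kcal/mol in electronic energy between the minima at the two ends of the path at B3LYP-D3(BJ)/def2-SVP in the gas phase.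

What remains of these numbers when the same level is taken without its dispersion term? The saddle point then stands at a 64.2 kcal/mol barrier in electronic energy above the minimum at the reactant end of the path at B3LYP/def2-SVP//B3LYP-D3(BJ)/def2-SVP in the gas phase, and the step comes with a reaction energy of 27.2 kcal/mol in electronic energy between the minima at the two ends of the path at B3LYP/def2-SVP//B3LYP-D3(BJ)/def2-SVP in the gas phase. As for the shift, set against B3LYP-D3(BJ)/def2-SVP, B3LYP/def2-SVP//B3LYP-D3(BJ)/def2-SVP moves the barrier, counted from the minimum at the reactant end of the path, by 0.3 kcal/mol, which counts as about the same, both in electronic energy in the gas phase.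

What does the next level make of the same structures? Here the result is a 64.6 kcal/mol barrier in electronic energy above the minimum at the reactant end of the path at M06-2X/def2-TZVP//B3LYP-D3(BJ)/def2-SVP in the gas phase, along with a reaction energy of 26.4 kcal/mol in electronic energy between the minima at the two ends of the path at M06-2X/def2-TZVP//B3LYP-D3(BJ)/def2-SVP in the gas phase. In comparison, set against B3LYP-D3(BJ)/def2-SVP, M06-2X/def2-TZVP//B3LYP-D3(BJ)/def2-SVP moves the barrier, counted from the minimum at the reactant end of the path, by 0.1 kcal/mol, which counts as about the same, both in electronic energy in the gas phase.

And the remaining level? Its single points yield a 63.6 kcal/mol barrier in electronic energy above the minimum at the reactant end of the path at ωB97M-V/def2-TZVP//B3LYP-D3(BJ)/def2-SVP in the gas phase, and the two ends of the path are separated by a reaction energy of 27.5 kcal/mol in electronic energy between the minima at the two ends of the path at ωB97M-V/def2-TZVP//B3LYP-D3(BJ)/def2-SVP in the gas phase. Set against B3LYP-D3(BJ)/def2-SVP, ωB97M-V/def2-TZVP//B3LYP-D3(BJ)/def2-SVP moves the barrier, counted from the minimum at the reactant end of the path, by 0.9 kcal/mol, which counts as about the same, both in electronic energy in the gas phase.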